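Start with what the forecaster could see, and what not. It had the two drawn molecules, the list of bonds that change, and the question. It had no energy, no length and no bond order from any calculation. You are in the same position for the next few minutes, so look at the structures with me.

Partner A is `[CH2:2]=[CH:8][C:4](=[CH2:3])F`, which bears C2, C3, C4 and C8, and partner B is `O=C1[CH:6]=[CH:5]C(=O)C(F)=C1`, which bears C5 and C6. In partner A the four labelled carbons make a chain, C3, C4, C8, C2, drawn with double bonds at both ends and a fluorine on C4. In partner B the atoms C5 and C6 share a double bond inside a six-membered ring, and each of them sits next to a carbonyl carbon. The other double bond of that ring carries a fluorine. What has to happen? C2-C6 forms and C3-C5 forms. C2-C8 drops to a single bond, and C4-C3 drops to a single bond as well. C8-C4 rises to a double bond, and C6-C5 drops to a single bond. The reacting atoms make a ring of six at the transition state, and the approach treated here is the exo one.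

How did the forecast run from there? The forecaster reasoned that a double bond between two carbonyl groups would take up electrons readily, and it thought that the four-carbon chain would give them. It therefore expected an easy thermal ring closure. The forecaster judged that the exo approach and the fluorine on the chain should each add something to the climb. Which bond would be further along? The forecaster argued that the fluorine on C4 should push electron density toward C3. It also reasoned, mistakenly, that the fluorine on the ring would weaken the carbonyl group next to it, so that C5 should be the end that attracts electrons; in fact that fluorine's lone pair donates toward the far carbonyl group, the one beside C6. Both arguments, in the forecaster's view, pointed to a C3-C5 contact that would be the closer one and a C2-C6 contact that would be the wider one. The forecaster concluded that one long contact and a release of energy overall should place the saddle point on the early side.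

Now to the optimised saddle point, and begin with geometry. Where does the first new bond stand? The structure has C2-C6 at 2.25 Å at the transition state. For this distance, the forecast of 2.45 Å for C2-C6 was 0.20 Å too long. The other contact comes next, with C3-C5 at 2.26 Å. The forecast of 2.15 Å for C3-C5 was 0.11 Å too short, which counts as a hit. Set the two side by side: C2-C6 at the transition state, 2.25 Å, and C3-C5, 2.26 Å, are about the same. The motion across the saddle is described by a single imaginary frequency of 450i cm-1, and in it C2-C6 makes up 51% of the stretching of the two forming bonds in the imaginary mode.

How far have the bonds come? A word on terms: by bond order is meant the Wiberg bond order in the IAO basis, by charge the IAO charge, at B3LYP-D3(BJ)/def2-SVP. With that settled, the bond order of C2-C6 at the transition state, 0.34, and that of C3-C5, 0.34, are about the same. Inside partner A the chain shows a C8-C4 bond order of 1.33 at the transition state and a C2-C8 bond order of 1.51. As a measure of progress, the two forming bonds have made 35% of their change in bond order on average. On the place of the saddle along the path, the blind forecast that the transition state would be early holds: the saddle point is early.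

Do electrons move between the partners? In the computed charges, partner A has given up 0.16 e of charge at the transition state. The orbital energies belong here too: the gap from the HOMO of partner B to the LUMO of partner A at B3LYP-D3(BJ)/def2-SVP, 6.5 eV, is larger than the gap from the HOMO of partner A to the LUMO of partner B at B3LYP-D3(BJ)/def2-SVP, 2.8 eV.

Only now do you need energies, and the convention comes along with them: barriers are counted from the separated molecules; unless something else is named they are given in enthalpy, in the gas phase, at ωB97X-D/def2-TZVP//B3LYP-D3(BJ)/def2-SVP. What does it cost to bend each molecule into its shape at the saddle? In the split of the energy, the 20.5 kcal/mol of electronic energy to distort partner A, the 9.3 kcal/mol of electronic energy to distort partner B and the electronic interaction energy of -18.9 kcal/mol between them add up to the barrier of 10.9 kcal/mol in electronic energy above the separated molecules at B3LYP-D3(BJ)/def2-SVP in the gas phase. The whole step comes with a -40.4 kcal/mol reaction energy in enthalpy between the separate, relaxed molecules of the two sides at ωB97X-D/def2-TZVP//B3LYP-D3(BJ)/def2-SVP in the gas phase. How high is the climb, then? The calculation arrives at a barrier of 18.8 kcal/mol in enthalpy above the separated molecules at ωB97X-D/def2-TZVP//B3LYP-D3(BJ)/def2-SVP in the gas phase. Against that figure, the blind forecast of 17.5 kcal/mol for the barrier in enthalpy above the separated molecules at ωB97X-D/def2-TZVP//B3LYP-D3(BJ)/def2-SVP in the gas phase was 1.3 kcal/mol too low, which counts as a hit.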